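Read from the left of `CC(=O)c1ccc(/[CH:4]=[CH:6]\[CH2:9][O:3][C:1]#[N:5])cc1>>CC(=O)c1ccc([C@H:4]([CH:6]=[CH2:9])[N:5]=[C:1]=[O:3])cc1`, C4 carries a hydrogen and a benzene ring with an acetyl group para to it, and C4 is doubly bonded to C6. C6 carries a hydrogen and the methylene carbon C9, and the double bond is drawn with the aryl ring and C9 on the same side. C9 carries O3, and O3 carries a cyano group in which C1 is triple-bonded to N5. The reactant is a cyanate with its aryl group on the end carbon of the alkene. The atoms C4, C6, C9, O3, C1 and N5 form a ring of six atoms at the transition state. In the one step drawn, N5-C4 forms and O3-C9 breaks. C6-C4 drops to a single bond, and C9-C6 rises to a double bond. C1-O3 rises to a double bond, and N5-C1 goes from a triple bond to a double bond. The product is an isocyanate with a new vinyl group: C4 is now a drawn stereocentre bearing N5, the aryl ring, C6 and a hydrogen, and C9 is the methylene end of the vinyl group.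

The numbers of 47 reactions of our own computing, each, as drawn, a [3,3]-sigmatropic rearrangement of an allylic cyanate or thiocyanate to an isocyanate or isothiocyanate, stand together on a card (a summary in numbers, counted over reactions of one class) of this reaction's class; all of them start from an allyl cyanate. The card's members are told apart by the (Z) group on the end carbon of the allyl part of the cyanate; no other drawn feature differs among them. Energies are electronic energies at ωB97M-V/def2-TZVP//B3LYP-D3(BJ)/def2-SVP in the gas phase; a barrier counts from the minimum at the reactant end of the path. Eight of ten barriers of the card lie between 13.8 kcal/mol and 21.0 kcal/mol; the median is 18.9 kcal/mol. For a member left out, the estimate by the others' median lies 1.7 kcal/mol from its calculated barrier on the mean; it comes within two kcal/mol for 70% of the members. The card's estimate for this reaction, made without it, comes to 18.9 kcal/mol. Calculated, this reaction's barrier is 19.1 kcal/mol. Among the card's barriers this one lies inside the span that holds eight of ten. At 0.2 kcal/mol too low, the estimate's miss is smaller than the card's mean error of 1.7 kcal/mol. At the saddle point, for N5-C4 eight of ten of the card's reactions have 2.42 Å to 2.66 Å, the card estimates 2.52 Å, and the calculation gives 2.54 Å; for O3-C9 eight of ten of the card's reactions have 2.02 Å to 2.08 Å, the card estimates 2.04 Å, and the calculation gives 2.05 Å.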